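In the reactant `C=[C:4]=[N:6][C:2](O)=[C:5](C)C` the nitrogen N6 links two unsaturated units. On one side it is doubly bonded to C4, which in turn carries a terminal methylene group through a second double bond, so C4 is the central carbon of a cumulated chain. On the other side N6 is singly bonded to C2, which bears a hydroxyl group and is doubly bonded to C5. C5 carries two methyl groups. The chain C4, N6, C2, C5 thus holds two double bonds separated by one single bond, and its two ends, C4 and C5, are unbonded in the reactant.

In the product `C=[C:4]1[N:6]=[C:2](O)[C:5]1(C)C` these two ends are joined. C5-C4 forms as a new single bond, and a ring closes that contains C4, N6, C2 and C5. C5 becomes a quaternary carbon with its two methyl groups. C2-C5 drops to a single bond. C2-N6 rises to a double bond, with the hydroxyl group still on C2. N6-C4 drops to a single bond, while the methylene group stays doubly bonded to C4 outside the ring. One bond forms and none breaks. At the saddle point the reacting atoms form a ring of four atoms.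

The saddle point and the minima on both sides of it were optimised at one level, and the other levels enter as single points on those geometries. For the energies, the level is B3LYP-D3(BJ)/def2-SVP in the gas phase and the energies are given in electronic energy, unless something else is named; a barrier is counted from the minimum at the reactant end of the path. How high is the barrier of this ring closure, and how far does the number differ when these same structures are evaluated at another level?

The shifts are taken from the geometry's own level, beginning with the level that keeps the basis set. In the calculation, going from B3LYP-D3(BJ)/def2-SVP to B3LYP/def2-SVP//B3LYP-D3(BJ)/def2-SVP, in electronic energy in the gas phase, moves the barrier, counted from the minimum at the reactant end of the path, by 0.7 kcal/mol, which counts as about the same. Next comes a level with another name in both parts: going from B3LYP-D3(BJ)/def2-SVP to M06-2X/def2-TZVP//B3LYP-D3(BJ)/def2-SVP, in electronic energy in the gas phase, moves the barrier, counted from the minimum at the reactant end of the path, by 0.3 kcal/mol, which counts as about the same. For the remaining level, going from B3LYP-D3(BJ)/def2-SVP to ωB97M-V/def2-TZVP//B3LYP-D3(BJ)/def2-SVP, in electronic energy in the gas phase, lowers the barrier, counted from the minimum at the reactant end of the path, by 1.8 kcal/mol.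

With the shifts in hand, the barriers themselves can be set side by side in the same order of levels. For this closure of C5-C4, the barrier in electronic energy above the minimum at the reactant end of the path in the gas phase, always with the saddle point and the minima on both sides as optimised at B3LYP-D3(BJ)/def2-SVP, comes to 33.0 kcal/mol at B3LYP-D3(BJ)/def2-SVP, 33.7 kcal/mol at B3LYP/def2-SVP, 33.3 kcal/mol at M06-2X/def2-TZVP and 31.2 kcal/mol at ωB97M-V/def2-TZVP.

What does each level give for the energy between the two minima? The geometry's own level yields a reaction energy of -6.9 kcal/mol in electronic energy between the minima at the two ends of the path at B3LYP-D3(BJ)/def2-SVP in the gas phase. The single points then give a reaction energy of -6.6 kcal/mol in electronic energy between the minima at the two ends of the path at B3LYP/def2-SVP//B3LYP-D3(BJ)/def2-SVP in the gas phase. After it stands a reaction energy of -9.3 kcal/mol in electronic energy between the minima at the two ends of the path at M06-2X/def2-TZVP//B3LYP-D3(BJ)/def2-SVP in the gas phase. The series of levels closes with a reaction energy of -12.5 kcal/mol in electronic energy between the minima at the two ends of the path at ωB97M-V/def2-TZVP//B3LYP-D3(BJ)/def2-SVP in the gas phase.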